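A: How high is the barrier when this radical closes its ring, and how long is the new bond at the transition state?

B: Here is the step as drawn: `[CH2:1]=[CH:7]COc1[c:6]c(OC)c(C(c2ccccc2)c2ccccc2)cc1C(=O)/C=C/c1cc([N+](=O)[O-])ccc1>>c1c(C(/C=C/c2cc([N+]([O-])=O)ccc2)=O)c2OC[CH:7][CH2:1][c:6]2c(c1C(c1ccccc1)c1ccccc1)OC`. C6 is the arene carbon that carries the radical, and its two neighbours on the ring bear the methoxy group and the allyl ether oxygen. C7 is the inner alkene carbon, joined to the methylene next to that oxygen, and C1 is the terminal methylene end of the alkene. C1-C6 forms and C1-C7 becomes single. In the product the radical sits on C7.

In kind, the step is a six-membered ring closure by an aryl radical onto an allyl group.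

From these structures one would expect a very reactive aryl radical and a strong new carbon-carbon bond. The forecaster reasoned that the step would give up a great deal of energy, so it pictured an early transition state. The forecaster argued that the tether would make it hard for the singly occupied orbital to reach C1, and it judged that this would add to the barrier. Freezing the rotations of the allyl chain should cost a little more in free energy. The remote ketone, the enone, the nitroaryl group and the diphenylmethyl group should have almost no influence. The forecaster concluded that the forming bond would stay long, with the tether changing it only slightly.

Now the geometry. The allyl group shows C1-C7 of length 1.32 Å at the start of the path. Next comes C1-C7 measuring 1.35 Å at the saddle, beside C1-C6 at 2.27 Å in the transition structure. The guess of 2.30 Å for C1-C6 is 0.03 Å longer than the calculated value. The new ring carries C1-C6 of length 1.51 Å at the end of the path and C1-C7 measuring 1.48 Å at the path's end.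

On to the energies: barriers start from the starting minimum, as gas-phase free energy (low modes treated after Grimme, 298 K, 1 atm). A neural network potential named OrbMol v2 gave the energies and structures. For this closure the computation shows a barrier that comes to 9.8 kcal/mol. The blind forecast of 8.5 kcal/mol for the barrier lies 1.3 kcal/mol under the calculated value. The step as a whole comes with a reaction energy that comes to -32.1 kcal/mol from one end of the path to the other. A single starting conformer underlies the barrier. The potential approximates ωB97M-V/def2-TZVPD.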